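`CC(=O)O/[C:8]([CH:11]=[CH2:9])=[CH:10]/[CH:6]=[CH:2]\[C:5](C)=[CH2:7]`

Two substituents sit on the chain: an acetoxy group on C8 and a methyl group on C5. The two chain ends, C9 and C7, are unsubstituted methylene carbons; C5 is bonded directly to C7, while C8 is separated from C9 by C11. The step as drawn is `CC(=O)O/[C:8]([CH:11]=[CH2:9])=[CH:10]/[CH:6]=[CH:2]\[C:5](C)=[CH2:7]>>CC(=O)O[C:8]1=[CH:11]/[CH2:9][CH2:7]\[C:5](C)=[CH:2]/[CH:6]=[CH:10]\1`. The step drawn here, read from left to right, is an 8 pi electrocyclic ring closure of an octatetraene. The barrier is counted from the lowest conformer of the tetraene; the reactant end of the computed path is a coiled form of the chain that lies above that conformer, so a height counted from that end is smaller and is not the barrier of the reaction. Comparing the two sides, C9-C7 is the one new bond, and no bond breaks. The product is an eight-membered carbocycle that keeps both substituents. The double bonds shift along the chain: C9-C11, C8-C10, C6-C2 and C5-C7 each drop to a single bond, whereas C11-C8, C10-C6 and C2-C5 each rise to a double bond. How far apart are C9 and C7 at the transition state, and how much of the new bond exists there? Have the bonds along the chain changed evenly, or does the acetoxy end run ahead of the methyl end? The charges are IAO charges and the bond orders are of Wiberg's kind, in the IAO basis, at B3LYP-D3(BJ)/def2-SVP. The optimised saddle point has C9-C7 measuring 2.33 Å at the transition state and C9-C7 with a bond order of 0.29. C9-C7 stands at 26% of its change in bond order. Along the chain, the three links between the drawn double bonds show C11-C8 with a bond order of 1.29, C10-C6 with a bond order of 1.33 and C2-C5 with a bond order of 1.29. The outer pair of double bonds of the tetraene shows C9-C11 with a bond order of 1.56 and C5-C7 with a bond order of 1.53. The inner pair shows C8-C10 with a bond order of 1.47 and C6-C2 with a bond order of 1.52. What charge do the two chain ends carry as the new bond develops? The calculation assigns C9 with a charge of -0.25 e at the reactant end of the path and C9 with a charge of -0.24 e at the transition state. The other end has C7 with a charge of -0.27 e at the reactant end of the path and C7 with a charge of -0.26 e at the transition state. Where between tetraene and ring does this saddle point lie? The transition state is early. Once the ring is closed, the same pair of atoms shows C9-C7 measuring 1.53 Å at the product end of the path. How high is the climb to the saddle point, and where does the step end? Here the level is M06-2X/def2-TZVP//B3LYP-D3(BJ)/def2-SVP in the gas phase, energies are told in electronic energy and a barrier is measured from the reactant at its lowest located minimum, save where something else is named. The computed climb comes out as a barrier of 13.8 kcal/mol at M06-2X/def2-TZVP//B3LYP-D3(BJ)/def2-SVP in the gas phase, in electronic energy, above the reactant at its lowest located minimum. The step ends with a reaction energy of -16.5 kcal/mol at M06-2X/def2-TZVP//B3LYP-D3(BJ)/def2-SVP in the gas phase, in electronic energy, between the reactant and the product, each at its lowest located minimum.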